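`[CuH:4]<-1<-2(<-[CH2:1]=[CH:3]1Cn1c(-c3ccccc3)nnc1SCC(c1ccccc1)=O)<-[P](C(C)C)(C(C)C)CC[P]2(C(C)C)C(C)C`

Our organic partner is an allyl group on a nitrogen of an aromatic five-membered ring, and it sits on Cu4 through its alkene, with C1 and C3 held side-on. The ring also carries a phenyl group on one carbon and, on the other, a thioether chain ending in a phenyl ketone. Here is the step: `[CuH:4]<-1<-2(<-[CH2:1]=[CH:3]1Cn1c(-c3ccccc3)nnc1SCC(c1ccccc1)=O)<-[P](C(C)C)(C(C)C)CC[P]2(C(C)C)C(C)C>>[Cu:4]<-1(<-[P](C(C)C)(C(C)C)CC[P]1(C(C)C)C(C)C)[CH2:1][CH2:3]Cn1c(-c2ccccc2)nnc1SCC(=O)c1ccccc1`

The step is the shift of a hydride from copper to the inner carbon of a bound alkene. Besides the alkene, Cu4 carries the hydride, H4. The ligands on Cu4 at the start include bis(diisopropylphosphino)ethane. Both of its phosphorus atoms sit on Cu4, closing a five-membered ring with the metal, and each phosphorus bears two isopropyl groups. By the drawing, C3-H4 forms while Cu4-H4 and Cu4-C3 break. What remains is a copper alkyl, with Cu4 on C1, the same phosphorus ligand in place, and the ring, the phenyl group and the ketone chain untouched.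

Energies and structures were obtained with the neural network potential OrbMol v2; the potential was trained to reproduce ωB97M-V/def2-TZVPD, and a small network, taught at that level on copper hydride insertions that leave copper on the inner carbon and on like steps at other metals, but on none that leave copper on the end carbon, corrected both geometries and energies. Now for what the drawing leaves open. Which way round does the hydride go, and did the calculation choose that? The drawing set the direction of addition, the calculation did not choose it, and the direction that puts Cu4 on C3 is not told here. Do the ketone or the ring compete for the hydride? No other reactive group of the molecule was tested. Which spin state do the three points carry? The complex was taken as a singlet at all three points.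

Now the shape along the path, beginning with the hydride on the metal: Cu4-H4 runs from 1.58 Å in the first minimum to 1.62 Å at the transition state. At the transition state C3-H4 comes to 1.65 Å. In the first minimum Cu4-C3 is 2.11 Å, at the saddle point 2.09 Å. On the alkene itself, C3-C1 passes from 1.37 Å in the first minimum to 1.42 Å at the transition state. And the copper alkyl in the second minimum? No bond lengths are given for the end, as too few were checked.

Last, the energies. Gas-phase electronic energy is meant, counted from the starting form. From the first minimum the step climbs over a barrier that comes to 7.5 kcal/mol. The barrier belongs to a single initial conformer. The step ends 13.4 kcal/mol below its start. From there the copper alkyl faces a barrier that comes to 20.9 kcal/mol for the way back. One caution for reading these values: the electronic energies contain no zero-point energy, and a hydrogen moves in this step.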